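`C[CH:9]=[O:7].C/[CH:5]=[CH:3]\N`

How far does the barrier of a step like this one move between two kinds of calculation, and what should I allow for on a next step of the same sort?

Good question, and we begin with the drawing, where a methyl group sits on C9 and another on C5, and an amino group sits on C3: `C[CH:9]=[O:7].C/[CH:5]=[CH:3]\N>>C[C@@H:9]1[O:7][C@@H:3](N)[C@H:5]1C`. The steps of one class all share one pattern of changing bonds between the same elements; in this step a carbon-carbon bond forms, a carbon-oxygen bond forms, a carbon-carbon double bond becomes a single bond and a carbon-oxygen double bond becomes a single bond; the members are steps that start from two molecules, taken from a public data set and computed anew. For the class it counts which bonds change and which of them share an atom, nothing else in the molecules; no member has more than 10 non-hydrogen atoms.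

Acetaldehyde brings C9 and O7: C9 is its carbonyl carbon, with the methyl group and a hydrogen on it, and O7 is the carbonyl oxygen. The other molecule is an enamine, with C3 and C5 as the two ends of its double bond; each end also carries a hydrogen, and the methyl group and the amino group are drawn on the same side of that double bond. C9-C5 forms between the two molecules, and O7-C3 forms between the other two reacting atoms. C3-C5 drops to a single bond, and C9-O7 drops to a single bond. New in the product is an oxetane, a four-membered ring of O7, C3, C5 and C9: C3 now bears both O7 and the amino group, C5 and C9 each bear a methyl group and a hydrogen, and all three ring carbons are drawn as stereocentres.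

On geometries from B3LYP-D3(BJ)/def2-SVP throughout: electronic energies in the gas phase, with barriers from the separated molecules. 32.4 kcal/mol at B3LYP-D3(BJ)/def2-SVP, 32.6 kcal/mol at ωB97M-V/def2-TZVP: this step's barrier moves by +0.2 kcal/mol between the two. Over 193 steps of the class, computed alike, that change has a median of +1.0 kcal/mol; its middle eight tenths run from -0.5 kcal/mol to +3.1 kcal/mol: this step lies inside that span. A median move of +1.0 kcal/mol is less than the scatter around it: the allowance counts for more than the median; what carries over to a next step computed alike is the barrier at B3LYP-D3(BJ)/def2-SVP plus the class's median, with an allowance of 2.1 kcal/mol, as an estimate of the barrier at ωB97M-V/def2-TZVP: eight of ten or more of the counted steps lay inside. With nothing added this step's barrier at B3LYP-D3(BJ)/def2-SVP lies 0.2 kcal/mol from the one at ωB97M-V/def2-TZVP; the class's median brings it to 33.4 kcal/mol, which is 0.8 kcal/mol off: within the allowance; here the barrier at B3LYP-D3(BJ)/def2-SVP taken as it is lies nearer than the sum. This step belongs to the 193 steps counted.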